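`C[N-:1][N+:7]#[C:3]C(F)(F)F.Clc1ccc(C[C:2]#[CH:5])cc1`

Five atoms make the ring I have to watch: N1, N7, C3, C5 and C2. Here is the whole step, with its labels: `C[N-:1][N+:7]#[C:3]C(F)(F)F.Clc1ccc(C[C:2]#[CH:5])cc1>>C[n:1]1[n:7][c:3](C(F)(F)F)[cH:5][c:2]1Cc1ccc(Cl)cc1`. The step drawn here, read from left to right, is a 1,3-dipolar cycloaddition of a nitrile imine to an alkyne.

I read the left partner atom by atom. N1 carries a methyl group and the formal negative charge. N7 stands next to it and carries the formal positive charge. N7 is triply bonded to C3, and C3 bears the trifluoromethyl group. That gives me a chain of three atoms: N1, N7, C3.

Now the right partner. C2 and C5 share a triple bond. C5 holds the terminal hydrogen. C2 holds the methylene group, and that group leads to the chlorophenyl ring.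

On the right of the arrow, the same five atoms stand in one ring. N1 keeps its methyl group. C3 keeps its trifluoromethyl group. C2 keeps the methylene group, and C5 keeps its hydrogen. I count the new bonds. Two form: C3-C5 and N1-C2. Nothing breaks outright, and N7-N1, C3-N7 and C5-C2 all stay in the ring.

I fix my terms now. Unless something else is named, an energy here is an electronic energy at B3LYP-D3(BJ)/def2-SVP in the gas phase, and a barrier is counted from the complex of the two partners. By bond order is meant the Wiberg bond order in the IAO basis, by charge the IAO charge.

Where does the transition state lie? The transition state comes at 17% of the stretch of the path in which the bonds change. I look at C3-C5 and N1-C2 at that point. 17% into the stretch of the path in which the bonds change, the electronic energy at B3LYP-D3(BJ)/def2-SVP in the gas phase stands at 12.0 kcal/mol above the complex of the two partners; C3-C5 is 2.28 Å long (bond order 0.23), N1-C2 is 2.56 Å long (0.14).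

How high is the barrier? The calculation gives a 12.0 kcal/mol barrier at B3LYP-D3(BJ)/def2-SVP in the gas phase, in electronic energy, above the complex of the two partners. Right beside it stands a 13.9 kcal/mol barrier at ωB97M-V/def2-TZVP//B3LYP-D3(BJ)/def2-SVP in the gas phase, in electronic energy, above the complex of the two partners.

Is this transition state early or late? Early or late is judged here by the bond orders: on average the two forming bonds have come 14% of their way at the transition state (early under 40%, late over 60%), which makes it early; the place on the way, in per cent of the stretch, is a second measure.

Do the two new bonds change together, or one after the other? Along the path C3-C5 changes before N1-C2. Along the path the bonds change in one stage.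

I stay with C3-C5 and N1-C2 and move on along the path. 74% into the stretch of the path in which the bonds change, the electronic energy at B3LYP-D3(BJ)/def2-SVP in the gas phase stands at 46.4 kcal/mol below the complex of the two partners; C3-C5 is 1.50 Å long (bond order 1.12), N1-C2 is 1.91 Å long (0.82). At 74% of that stretch the path is not yet at its end: the energy there lies 62.2 kcal/mol above the minimum at the product end of the path. For the whole step I write down a reaction energy of -108.6 kcal/mol at B3LYP-D3(BJ)/def2-SVP in the gas phase, in electronic energy, between the minima at the two ends of the path.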